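Read the groups at the reacting atoms straight off the reaction as drawn: `CC(C)(C(F)(F)F)[C:9]#[CH:4].Cl[B:1](Cl)[Cl:7]>>CC(C)(C(F)(F)F)/[C:9](=[CH:4]/[Cl:7])[B:1](Cl)Cl`. The step drawn here, read from left to right, is a haloboration of an alkyne, boron and the halogen adding to one side over four centres. What stands at the alkyne, `[CH:4]#[C:9]C(C)(C)C(F)(F)F`? C4 is the terminal carbon and carries one hydrogen. C9 carries a carbon that bears two methyl groups and a trifluoromethyl group. You find no heteroatom on C9 or on C4 in the alkyne. And the other molecule, `Cl[B:1](Cl)[Cl:7]`? It is boron trichloride: B1 holds three chlorines, and Cl7 is the one that passes to C4. Which bonds change? C9-B1 forms and C4-Cl7 forms, while B1-Cl7 breaks. C9-C4 you find as a triple bond in the alkyne and as a double bond in the product. What do you have at the end? In the product, `CC(C)(/[C:9](=[CH:4]/[Cl:7])[B:1](Cl)Cl)C(F)(F)F`, B1 holds two chlorines and is bonded to C9, and C4 holds Cl7 and one hydrogen. Each barrier stands above the separated molecules; the structures are the gas-phase ones throughout, and a solvent model is laid on them in single-point calculations; every barrier here is an electronic energy at B3LYP-D3(BJ)/def2-SVP. This step has a barrier of 13.1 kcal/mol in the gas phase and one of 10.7 kcal/mol in a conductor-like polarizable continuum model of acetonitrile, and the shift is -2.4 kcal/mol. Across the 56 steps counted in this class, the median shift of the barrier is -3.3 kcal/mol; eight of ten lie between -5.6 kcal/mol and -1.0 kcal/mol; this step belongs to those counted and lies within that span. Turning to a further step of this class, to get the barrier in the conductor-like model of acetonitrile, take 3.3 kcal/mol off the one in the gas phase, plus or minus 2.3 kcal/mol, the farthest that the span runs from its median; the margin takes up the spread of the shift: how near a continuum model comes to a real solvent is another matter; with 2.3 kcal/mol of margin on 3.3 kcal/mol, eight cases of ten share the sign of the shift, while its size runs from -5.6 kcal/mol to -1.0 kcal/mol. Carried out on this step, the rule gives 13.1 kcal/mol less 3.3 kcal/mol, that is 9.8 kcal/mol; computed in the conductor-like model of acetonitrile, the barrier is 10.7 kcal/mol, so that 0.9 kcal/mol lies between the two, inside the margin; the barrier in the gas phase, left as it is, lies 2.4 kcal/mol from the value computed in the conductor-like model of acetonitrile.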